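`CS[C:9](=[S:1])[O:7][C@@H:8]1CC[CH2:5]1`

Which bonds does this step make and lose, and what margin belongs on a further step of its class? The oxygen O7 sits on ring carbon C8 and the hydrogen H5 on the neighbouring ring carbon C5, as drawn in `CS[C:9](=[S:1])[O:7][C@@H:8]1CC[CH2:5]1>>CS[C:9]([SH:1])=[O:7].C1C[CH:5]=[CH:8]1`. As drawn, from left to right, this step is a Chugaev elimination. The left side is one molecule, `CS[C:9](=[S:1])[O:7][CH:8]1CC[CH2:5]1`, a four-membered carbon ring in which O7 joins C8 to C9. C9 bears the doubly bonded sulfur S1 and a methylsulfanyl group. The right side is two molecules: `[CH:5]1=[CH:8]CC1`, a four-membered carbon ring with a double bond between C5 and C8, and `CS[C:9](=[O:7])[SH:1]`, in which C9 bears O7, S1 and the methylsulfanyl group, with the former H5 on S1. The new bond is H5-S1: H5 passes from C5 to S1. The bonds that are gone are H5-C5 and C8-O7. C5-C8 rises to a double bond, O7-C9 rises to a double bond, and C9-S1 drops to a single bond. The comparison is of electronic energies in the gas phase; by reaction energy is meant the difference between the separate, relaxed molecules of the two sides; only the level of the energy changes: the geometries are those of B3LYP-D3(BJ)/def2-SVP. At B3LYP-D3(BJ)/def2-SVP this step's reaction energy is 21.1 kcal/mol; at B3LYP-D3(BJ)/def2-TZVP it is 16.5 kcal/mol; that is a shift of -4.6 kcal/mol. Among the 148 steps counted for this class, the median shift is -5.9 kcal/mol and eight of ten fall between -7.3 kcal/mol and -5.0 kcal/mol; this step is among those counted and lies over that span. Given a further step of the class, take 5.9 kcal/mol off its reaction energy at B3LYP-D3(BJ)/def2-SVP to estimate the one at B3LYP-D3(BJ)/def2-TZVP, give or take 1.4 kcal/mol, that span's farthest reach from its median; such a margin covers the move from one level to the other and says nothing of the error left at the second. For this step the rule yields 21.1 kcal/mol less 5.9 kcal/mol, that is 15.2 kcal/mol; the calculation at B3LYP-D3(BJ)/def2-TZVP has 16.5 kcal/mol, a gap of 1.3 kcal/mol, inside the margin; a step beyond the span's end nearer the median can still lie inside the margin, which is the span's longer side.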